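How high is the pass between these two molecules and their ring? I write the step down: `C[C:7](C)=[N+:2]=[N-:4].N#CC[N:9]=[CH2:8]>>C[C:7]1(C)[N:2]=[N:4][N:9](CC#N)[CH2:8]1`. As drawn, from left to right, this step is a 1,3-dipolar cycloaddition of a diazo compound to an imine. I sort the atoms. Partner A is `C[C:7](C)=[N+:2]=[N-:4]`, which bears N2, N4 and C7, and partner B is `[CH2:8]=[N:9]CC#N`, which bears C8 and N9.

I read the bonds off the drawing. C7-C8 forms. N4-N9 forms. These two close a ring of five atoms: C7, N2, N4, N9 and C8. C7 and C8 are its two carbons. N2, N4 and N9 are its three nitrogens. C7-N2 drops to a single bond. C8-N9 drops to a single bond. N2-N4 is drawn double on both sides. No bond breaks as drawn. C7 carries two methyl groups. C8 is a methylene end. N9 carries a methylene group, and that group bears the cyano group.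

I take the open questions one at a time. How long are the new bonds at the saddle point? The optimised structure has C7-C8 at 2.08 Å and N4-N9 at 2.25 Å at the transition state. For scale, I set beside them C7-C8 measuring 1.55 Å at the product end of the path and N4-N9 measuring 1.38 Å.

Next I need a scale for the bonds. The charges are IAO charges and the bond orders are of Wiberg's kind, in the IAO basis, at B3LYP-D3(BJ)/def2-SVP. The saddle point carries a bond order of 0.45 for C7-C8 at the transition state and a bond order of 0.28 for N4-N9. The bonds already drawn in the partners show a bond order of 1.17 for C7-N2, a bond order of 1.53 for C8-N9 and a bond order of 2.34 for N2-N4. Which new bond has come further? C7-C8 has made 45% of its change in bond order, and N4-N9 has made 25% of its change in bond order. At the transition state, N4-N9 is less advanced than C7-C8. And the whole position? The two forming bonds have made 35% of their change in bond order on average at the transition state. The saddle point is early, and along the path the bonds change in one stage.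

I leave the geometry there and turn to the electrons. Which partner gives them? Partner A has given up 0.23 e of charge at the transition state, and partner B has taken up 0.23 e of charge at the transition state.

Time for energies. Here the level is ωB97M-V/def2-TZVP//B3LYP-D3(BJ)/def2-SVP in the gas phase, energies are told in free energy (harmonic, 1 M) and a barrier is measured from the complex of the two partners, save where something else is named. Which orbital pair lies closer? The gap from the HOMO of partner B to the LUMO of partner A at B3LYP-D3(BJ)/def2-SVP, 6.7 eV, is larger than the gap from the HOMO of partner A to the LUMO of partner B at B3LYP-D3(BJ)/def2-SVP, 4.4 eV. What does it cost to bend each partner into shape? Here the electronic distortion energy of partner B at B3LYP-D3(BJ)/def2-SVP in the gas phase, 11.0 kcal/mol, is smaller than that of partner A, 19.5 kcal/mol. In the calculation, the 19.5 kcal/mol of electronic energy to distort partner A, the 11.0 kcal/mol of electronic energy to distort partner B and the electronic interaction energy of -24.9 kcal/mol between them add up to the barrier of 5.6 kcal/mol in electronic energy above the separated molecules at B3LYP-D3(BJ)/def2-SVP in the gas phase.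

Now the pass I asked about. The calculation gives a barrier that comes to 17.9 kcal/mol above the complex of the two partners, in free energy (harmonic, 1 M) at ωB97M-V/def2-TZVP//B3LYP-D3(BJ)/def2-SVP in the gas phase. Where does the step end? It ends with a reaction energy that comes to -22.5 kcal/mol between the minima at the two ends of the path, in free energy (harmonic, 1 M) at ωB97M-V/def2-TZVP//B3LYP-D3(BJ)/def2-SVP in the gas phase.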